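In `O=[C:8]=[CH2:2].C[C:4]#[C:6]c1ccco1>>C[C:4]1=[C:6](c2ccco2)[C:8](=O)[CH2:2]1`, two bonds have to be made, C2-C4 and C8-C6, and none has to be broken outright: C2-C8 is drawn double on the left and single on the right, and C6-C4 is drawn triple on the left and double on the right. The step drawn here, read from left to right, is a [2+2] cycloaddition of a ketene with an alkyne to a cyclobutenone.

The ketene `[CH2:2]=[C:8]=O` is a chain of three heavy atoms: oxygen, C8 and C2. C8 is the middle atom of that chain, doubly bonded to the oxygen on one side and to C2 on the other, and it bears no hydrogen. C2 is a methylene end with two hydrogens and no other substituent. The alkyne `C[C:4]#[C:6]c1ccco1` has two different ends as drawn. C4 carries a methyl group. C6 carries a furan ring, attached through the ring carbon next to the ring oxygen. Neither alkyne carbon bears a hydrogen. Each alkyne carbon receives one new partner from the ketene: C4 is joined to C2, and C6 is joined to C8. The pairing places the methylene end of the ketene on the methyl-bearing carbon and the carbon that holds the oxygen on the furan-bearing carbon. The carbon-oxygen double bond at C8 stays in place as drawn, and no bond of the furan ring changes. The product `C[C:4]1=[C:6](c2ccco2)[C:8](=O)[CH2:2]1` contains a new four-membered ring, in which C8 is a ketone carbon, C2 is a ring methylene, and the double bond C6-C4 joins the carbon with the furan ring to the carbon with the methyl group.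

Gas phase, electronic energies, barriers from the separated molecules; the geometries come from B3LYP-D3(BJ)/def2-SVP. 21.9 kcal/mol at B3LYP-D3(BJ)/def2-SVP, 24.4 kcal/mol at B3LYP-D3(BJ)/def2-TZVP: this step's barrier moves by +2.5 kcal/mol between the two. That move has a median of +2.9 kcal/mol in its class (51 steps computed alike) and runs from +2.2 kcal/mol to +3.8 kcal/mol in eight of ten: this step lies inside that span. Add the class's median to a barrier at B3LYP-D3(BJ)/def2-SVP: in eight of ten or more of these steps the sum lay within 0.9 kcal/mol of the barrier at B3LYP-D3(BJ)/def2-TZVP; on a next step of the class allow for as much. This step's own sum, 24.8 kcal/mol, misses its barrier at B3LYP-D3(BJ)/def2-TZVP by 0.4 kcal/mol: within the allowance; without the median added the miss is 2.5 kcal/mol; this step is one of the 51 steps counted.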